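The ring in which the bonds change takes in five atoms, labelled in the reaction as drawn: `[CH:6]#[N+:7][NH-:1].COc1ccc(S(=O)(=O)[C:9]#[N:5])cc1>>COc1ccc(S(=O)(=O)[c:9]2[nH:1][n:7][cH:6][n:5]2)cc1`.

As drawn, from left to right, this step is a 1,3-dipolar cycloaddition of a nitrile imine to a cyano group.

What are the two molecules on the left? One is a chain of three atoms, with a triple bond C6-N7 and a single bond N7-N1. N7 carries a formal positive charge and N1 a formal negative charge. The other is a sulfonyl cyanide: a sulfonyl group links a benzene ring, which has a methoxy group para to the sulfur, to C9, and C9 is joined to N5 by a triple bond.

What stands on the right? There is one molecule, a triazole bearing the same sulfonyl group. Its five-membered ring runs C9, N1, N7, C6, N5 and back to C9, and it carries no formal charges.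

Which bonds are new? Two bonds are new, and each joins an end of the chain to an end of the cyano group: C6-N5 forms, and N1-C9 forms.

Which bonds are gone? No pair of atoms bonded on the left is parted on the right. C6-N7 and N5-C9, drawn triple on the left, are drawn as ring bonds on the right.

What sits at the reacting atoms? A hydrogen sits at C6, a hydrogen at N1, and the sulfur of the sulfonyl group at C9, while N7 and N5 carry no substituent.

In this class two molecules become one; the level is B3LYP-D3(BJ)/def2-SVP in the gas phase, for geometries and harmonic frequencies too; the two reaction energies told here are taken between the separate, relaxed molecules of the two sides, as the product side's energy less the reactant side's. The electronic reaction energy of this step, -91.9 kcal/mol, becomes -85.4 kcal/mol with zero-point energy: the correction amounts to +6.5 kcal/mol. Every vibration keeps some energy even at absolute zero, its zero-point energy; where two molecules join, part of their translation and rotation turns into new vibrations, which add to the product side's zero-point energy. Whatever the class, over 22,029 computed steps in which two molecules become one, the largest with 28 non-hydrogen atoms, the correction has a median of +4.5 kcal/mol, and four in five lie between +3.4 kcal/mol and +5.6 kcal/mol; for a step whose class is not counted, that gives: electronic reaction energy plus 4.5 kcal/mol, margin 1.1 kcal/mol. That margin comes from the classes counted, most of them cycloadditions, and holds less often outside them. Within the class, over 63 counted steps, the correction has its median at +5.4 kcal/mol; +5.0 kcal/mol to +6.5 kcal/mol holds four of five; this step lies at the upper end of that range. For a further step of the class: add 5.4 kcal/mol to its electronic reaction energy to obtain the one with zero-point energy; margin 1.1 kcal/mol, as far as that range reaches from the median; a margin here is on the correction alone, not on the reaction energy's own accuracy. For this step the count of molecules alone leads to -87.4 kcal/mol, the calculation to -85.4 kcal/mol: a gap of 2.0 kcal/mol, outside the count's margin of 1.1 kcal/mol. With the class's median instead, -91.9 kcal/mol plus 5.4 kcal/mol makes -86.5 kcal/mol, 1.1 kcal/mol away from the computed -85.4 kcal/mol, inside the class's margin of 1.1 kcal/mol; of the two the class's rule lands nearer.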